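What happens in this step, and how high is its barrier?

Let us take it patiently, and start with what sits on the reacting atoms in `N[C:9](=O)[NH:3]C(=O)O[N:5]=[CH2:6]>>N[C:9](=O)[N:5]1OC(=O)[NH:3][CH2:6]1`. C9 is a carbonyl carbon that carries an amino group and is joined to N3. N3 carries one hydrogen and stands between C9 and a second carbonyl carbon. That second carbonyl carbon is bound to an oxygen, and this oxygen is bound to N5. N5 is double-bonded to C6, and C6 is a methylene end.

Now read the right-hand side. N3 is bonded to C6, and N5 is bonded to C9. A five-membered ring holds N5, the oxygen, the second carbonyl carbon, N3 and C6. C9 keeps its amino group and its oxygen, but its nitrogen partner has changed from N3 to N5. So C6-N3 forms, N5-C9 forms, N3-C9 breaks, and C6-N5 drops to a single bond.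

What can be reasoned from the drawings alone? The forecaster reasoned that N3 should swing onto C6 as the opening motion, closing the ring. It reasoned that this attack would push electron density onto N5 and leave N3 positively charged. The forecaster expected N5 to become a competent nucleophile toward C9 only then. It reasoned that N3-C9 would loosen only at that stage. So the forecaster expected C6-N3 to change before N3-C9, on a path of two stages through one saddle. The forecaster judged the transition state late, with the ring bond largely made and the carbonyl shift just beginning.

On the barrier, the forecaster reasoned that N3 should be a poor nucleophile because it sits between two carbonyl groups. It expected the ring closure to separate charge with nothing around the molecule to stabilise it. It expected the carbonyl shift to need a tight arrangement of four atoms.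

Now to the calculation. What follows is electronic energy at B3LYP-D3(BJ)/def2-SVP in the gas phase wherever nothing else is named, with each barrier counted from the minimum at the reactant end of the path. Bond orders are Wiberg bond orders in the IAO basis.

Follow the path from the reactant end, and keep your eye on three distances: N3 to C6, N5 to C9, and N3 to C9. At 1% of the stretch of the path in which the bonds change the electronic energy at B3LYP-D3(BJ)/def2-SVP in the gas phase is 34.4 kcal/mol above the minimum at the reactant end of the path, with C6-N3 at 2.22 Å (bond order 0.09), N5-C9 at 2.73 Å (0.01), N3-C9 at 1.45 Å (0.94).

Next comes the top of the path. Where does the transition state lie? The transition state lies at 48% of the stretch of the path in which the bonds change. The atoms to look at there are again C6, N3, N5 and C9, with the ring bond and the two bonds on C9 in view. At 48% of the stretch of the path in which the bonds change the electronic energy at B3LYP-D3(BJ)/def2-SVP in the gas phase is 63.1 kcal/mol above the minimum at the reactant end of the path, with C6-N3 at 1.51 Å (bond order 0.88), N5-C9 at 2.29 Å (0.24), N3-C9 at 1.70 Å (0.61).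

At 48% of that stretch the path is not yet at its end: the energy there lies 72.6 kcal/mol above the minimum at the product end of the path. The whole step has a reaction energy of -9.5 kcal/mol in electronic energy between the minima at the two ends of the path at B3LYP-D3(BJ)/def2-SVP in the gas phase.

How high is the climb, then? The path carries a 63.1 kcal/mol barrier in electronic energy above the minimum at the reactant end of the path at B3LYP-D3(BJ)/def2-SVP in the gas phase, and beside it stands a 60.9 kcal/mol barrier in electronic energy above the minimum at the reactant end of the path at ωB97M-V/def2-TZVP//B3LYP-D3(BJ)/def2-SVP in the gas phase. The blind forecast of 38.0 kcal/mol for the barrier in electronic energy above the minimum at the reactant end of the path at B3LYP-D3(BJ)/def2-SVP in the gas phase came out 25.1 kcal/mol too low.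

How far has each bond come at the saddle point? At the transition state, C6-N3 is further along than N5-C9, and C6-N3 is further along than N3-C9 at the transition state. On its place along the path, the blind forecast that the transition state would be late does not hold: judged by how far the bond changes have come, the transition state is central.

Do the bonds change together or one after the other? Each of the three bonds has its own midpoint on the stretch: C6-N3 is half changed at 20% of the stretch of the path in which the bonds change, N3-C9 is half changed at 54% of that stretch, and N5-C9 is half changed at 66% of that stretch. Along the path C6-N3 changes before N5-C9. For the two bonds at N3, the blind forecast that C6-N3 would change before N3-C9 along the path holds: along the path N3-C9 lags behind C6-N3. The forecast that the path would run in two stages does not hold: the path runs in one stage.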